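We begin with what the forecaster can see: the structures, the bonds that change, the level, the medium and what is asked. It sees no number from the calculation. So let us put on the board just what it has, the step as drawn: `C/[N:9]=[CH:5]/[C:1](C(F)F)=[CH:7]\[O:4][C:8](C)=O>>C[N:9](/[CH:5]=[C:1](/C(F)F)[CH:7]=[O:4])[C:8](C)=O`.

The step drawn here, read from left to right, is a 1,5-shift of an acyl group from oxygen to nitrogen.

We read the left side along the chain. N9 bears a methyl group and is doubly bonded to C5. C5 carries a hydrogen and is singly bonded to C1. C1 bears the difluoromethyl group and is doubly bonded to C7. C7 carries a hydrogen and is singly bonded to O4, and O4 is bonded to C8, the carbonyl carbon of the acetyl group. On the right side the acetyl group sits on N9, next to the methyl group, and O4 is the aldehyde oxygen on C7. So N9-C8 forms and O4-C8 breaks. C5-C1 rises to a double bond and C7-O4 rises to a double bond. N9-C5 drops to a single bond and C1-C7 drops to a single bond.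

We have three questions to put to this step: how high is the barrier, how long are the two changing bonds at the transition state, and what does that transition state look like?

The forecaster reasoned that the lone pair on N9 would attack C8, the carbonyl carbon of the ester. The forecaster reasoned that C8 would have to lift out of the plane of the chain and approach N9 from above. The forecaster expected the acetyl group to take on a tetrahedral-like arrangement. The forecaster expected the difluoromethyl group to weaken N9 as a nucleophile and to make O4 a better leaving group. The forecaster expected these two effects to cancel roughly. The forecaster judged that a transfer through a ring within one molecule would need no extreme distortion. The forecaster inferred a figure for the barrier from this. The forecaster reasoned that an acyl transfer would pass through a nearly symmetric tetrahedral-like carbon with both partial bonds long. The forecaster concluded that the transition state would be central. The forecaster expected the forming N9-C8 bond to be a little longer than the breaking O4-C8 bond.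

Now we turn to the calculation, which locates a saddle point with a single imaginary frequency of 329i cm-1. We take the new bond from the end of the path backwards. The path ends with N9-C8 at 1.43 Å at the product end of the path, and the saddle point has N9-C8 at 1.87 Å at the transition state. The forecast of 1.98 Å for N9-C8 was 0.11 Å too long, which counts as a hit.

The bond to the leaving oxygen is next on the board. The path starts with O4-C8 at 1.39 Å at the reactant end of the path, and the saddle point has O4-C8 at 1.59 Å at the transition state. The forecast of 1.82 Å for O4-C8 was 0.23 Å too long.

How high does this saddle point stand? The level is ωB97M-V/def2-TZVP//B3LYP-D3(BJ)/def2-SVP in the gas phase and the energies are given in free energy (harmonic, 1 atm), unless something else is named; a barrier is counted from the reactant at its lowest located minimum. The calculation gives a barrier in free energy (harmonic, 1 atm) above the reactant at its lowest located minimum at ωB97M-V/def2-TZVP//B3LYP-D3(BJ)/def2-SVP in the gas phase that comes to 15.4 kcal/mol. The blind forecast of 23.0 kcal/mol for the barrier in free energy (harmonic, 1 atm) above the reactant at its lowest located minimum at ωB97M-V/def2-TZVP//B3LYP-D3(BJ)/def2-SVP in the gas phase was 7.6 kcal/mol too high.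

For the balance of the whole step we write down a reaction energy of -3.9 kcal/mol in free energy (harmonic, 1 atm) between the separate, relaxed molecules of the two sides at ωB97M-V/def2-TZVP//B3LYP-D3(BJ)/def2-SVP in the gas phase.

That leaves the look of the transition state, and we go through it bond by bond. The charges are IAO charges and the bond orders are of Wiberg's kind, in the IAO basis, at B3LYP-D3(BJ)/def2-SVP. The two bonds that carry the acetyl group have an N9-C8 bond order of 0.45 at the transition state and an O4-C8 bond order of 0.63. Along the chain, the two bonds drawn single on the left have a C5-C1 bond order of 1.18 and a C7-O4 bond order of 1.29. The two drawn double on the left have an N9-C5 bond order of 1.69 and a C1-C7 bond order of 1.51.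

Now the charges, each atom with its two values side by side. The nitrogen shows N9 with a charge of -0.27 e at the reactant end of the path and N9 with a charge of -0.17 e at the transition state. The migrating carbon shows C8 with a charge of 0.54 e at the reactant end of the path and C8 with a charge of 0.51 e at the transition state. The oxygen shows O4 with a charge of -0.32 e at the reactant end of the path and O4 with a charge of -0.35 e at the transition state.

We look at the motion across the saddle point. N9-C8 makes up 72% of the stretching of the two forming and breaking bonds in the imaginary mode, and O4-C8 makes up 28% of the stretching of the two forming and breaking bonds in the imaginary mode.

How far have the two bonds come? N9-C8 has made 43% of its change in bond order at the transition state, and O4-C8 has made 34% of its change in bond order. On average the two forming and breaking bonds stand at 38% of their change in bond order, with a synchronicity of 0.89 at the transition state. The blind forecast that the transition state would be central does not hold: this is an early transition state.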